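The azide `COC[N:5]=[N+:4]=[N-:1]` has a methoxymethyl group on N5, while N1 at the other end carries no substituent; N4 stands between them. The alkene `O=[N+]([O-])[C:3]1=[CH:6]CCC1` is a five-membered carbon ring with its double bond between C3 and C6. C3 bears the nitro group and C6 bears a hydrogen, and the three remaining ring carbons are methylene groups.

Which ends can meet? The azide can add across the double bond in two ways, and each way closes a new five-membered ring of N5, N4, N1, C3 and C6. One way is `COC[N:5]=[N+:4]=[N-:1].O=[N+]([O-])[C:3]1=[CH:6]CCC1>>COC[N:5]1[N:4]=[N:1][C@@:3]2([N+](=O)[O-])CCC[C@@H:6]12`. Here N5-C6 forms and N1-C3 forms, and this is the nitro-bearing carbon at terminal nitrogen path. The other way is `COC[N:5]=[N+:4]=[N-:1].O=[N+]([O-])[C:3]1=[CH:6]CCC1>>COC[N:5]1[N:4]=[N:1][C@@H:6]2CCC[C@:3]12[N+](=O)[O-]`. Here N5-C3 forms and N1-C6 forms, and this is the nitro-bearing carbon at substituted nitrogen path. On both paths N5-N4 drops to a single bond, and the carbon-carbon double bond of the ring does the same.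

Which pairing should have the lower barrier? The forecaster mistook N1 for the nucleophilic end, which in an azide is the substituted nitrogen, here N5. It reasoned that the nitro group would polarize the double bond and make C6 the electrophilic carbon. The forecaster reasoned that matching these sites would join N1 to C6 and N5 to C3. From its mistaken premise about the azide, the forecaster argued that the reverse pairing would fight the polarization of both partners. The forecaster judged that the nitro-bearing carbon at substituted nitrogen path would have the lower barrier, and it guessed a size for the gap as well.

The level is ωB97M-V/def2-TZVP//B3LYP-D3(BJ)/def2-SVP in the gas phase and the energies are given in electronic energy, unless something else is named; a barrier is counted from the separated molecules. On the order of the two barriers, the blind forecast that the nitro-bearing carbon at substituted nitrogen path would have the lower barrier does not hold: the barrier in electronic energy above the separated molecules at ωB97M-V/def2-TZVP//B3LYP-D3(BJ)/def2-SVP in the gas phase on the nitro-bearing carbon at terminal nitrogen path, 13.7 kcal/mol, is lower than that on the nitro-bearing carbon at substituted nitrogen path, 16.4 kcal/mol. As for the size of the gap, the blind forecast of 3.0 kcal/mol for the gap by which the nitro-bearing carbon at substituted nitrogen path would lie below the other, both barriers taken in electronic energy above the separated molecules at ωB97M-V/def2-TZVP//B3LYP-D3(BJ)/def2-SVP in the gas phase, came out 5.7 kcal/mol too large.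

How far apart do the two barriers stand? In the calculation, the barrier in electronic energy above the separated molecules at ωB97M-V/def2-TZVP//B3LYP-D3(BJ)/def2-SVP in the gas phase of the nitro-bearing carbon at terminal nitrogen path lies 2.7 kcal/mol below that of the nitro-bearing carbon at substituted nitrogen path. The nitro-bearing carbon at terminal nitrogen path is favoured over the nitro-bearing carbon at substituted nitrogen path, of the paths computed.

What does each path look like at its saddle point? On both paths the reacting atoms form a ring of five atoms there. The bond orders are of Wiberg's kind, in the IAO basis and the charges are IAO charges, at B3LYP-D3(BJ)/def2-SVP. The transition state is early in both paths. The two forming bonds of one path come out like this in the optimised structure: N5-C6 at the transition state of the nitro-bearing carbon at terminal nitrogen path, 2.07 Å, is shorter than N1-C3, 2.25 Å. The other path pairs the atoms the opposite way round: N5-C3 at the transition state of the nitro-bearing carbon at substituted nitrogen path, 2.14 Å, is longer than N1-C6, 2.05 Å.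

Next come the charges, beginning with the two ends of the azide. For N5, the charge on N5 at the transition state of the nitro-bearing carbon at substituted nitrogen path, -0.22 e, and that at the transition state of the nitro-bearing carbon at terminal nitrogen path, -0.21 e, are about the same. For N1, the charge on N1 at the transition state of the nitro-bearing carbon at substituted nitrogen path, -0.17 e, is more negative than that at the transition state of the nitro-bearing carbon at terminal nitrogen path, -0.14 e. Turning to the alkene carbons, the nitro-bearing carbon at substituted nitrogen path has a charge of 0.07 e on C3 at the transition state of the nitro-bearing carbon at substituted nitrogen path and a charge of -0.12 e on C6. The nitro-bearing carbon at terminal nitrogen path has a charge of 0.01 e on C3 at the transition state of the nitro-bearing carbon at terminal nitrogen path and a charge of -0.07 e on C6.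

Past the saddle points stand the closed rings of the two products: the reaction energy in electronic energy between the separate, relaxed molecules of the two sides at ωB97M-V/def2-TZVP//B3LYP-D3(BJ)/def2-SVP in the gas phase on the nitro-bearing carbon at terminal nitrogen path, -36.1 kcal/mol, is higher than that on the nitro-bearing carbon at substituted nitrogen path, -37.4 kcal/mol. The same two paths also have barriers at the level of the geometries: the barrier in electronic energy above the separated molecules at B3LYP-D3(BJ)/def2-SVP in the gas phase on the nitro-bearing carbon at terminal nitrogen path, 7.2 kcal/mol, is lower than that on the nitro-bearing carbon at substituted nitrogen path, 8.6 kcal/mol.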